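`c1cc(C2CCC2)cc([C:9]2=[CH:10][C:6](=[O:2])[C:5](=[O:7])[O:1]2)c1`

On the ring of the reactant one substituent stands: C9 bears a phenyl group, and that phenyl group carries a cyclobutyl group meta to C9. One neighbour of C9 in the ring, C10, bears one hydrogen and no other group, and the other neighbour of C9 is the ring oxygen O1. The reaction as drawn is `c1cc(C2CCC2)cc([C:9]2=[CH:10][C:6](=[O:2])[C:5](=[O:7])[O:1]2)c1>>c1cc(C2CCC2)cc([C:9]([CH:10]=[C:6]=[O:2])=[O:1])c1.[C-:5]#[O+:7]`. As drawn, from left to right, this step is a loss of carbon monoxide from a furan-2,3-dione to an alpha-oxoketene. The ring of `[O:2]=[C:6]1[CH:10]=[C:9](c2cccc(C3CCC3)c2)[O:1][C:5]1=[O:7]` has five members, in the sequence O1, C5, C6, C10, C9, and it closes through the bond from C9 back to O1. C5 and C6 are adjacent carbonyl carbons: C5 bears O7 and is bonded to O1, and C6 bears O2 and is bonded to C10. C9 and C10 share the one carbon-carbon double bond of the ring. Two bonds break, O1-C5 and C5-C6, and both of them end at C5, so C5 and O7 are cut out of the ring as one unit. No new connection between atoms arises in this step. C5-O7 rises to a triple bond, and that pair is the carbon monoxide `[C-]#[O+]`. The other product, `[O:2]=[C:6]=[CH:10][C:9](=[O:1])c1cccc(C2CCC2)c1`, is an open chain. O1-C9 rises to a double bond, and C9 is now a ketone carbon bearing O1 and the substituted phenyl group. C10-C9 drops to a single bond and C6-C10 rises to a double bond. C6 now has a double bond on each side, one to C10 and one to O2, and C10 keeps its hydrogen. The phenyl group and its cyclobutyl group are drawn the same on both sides of the arrow. B3LYP-D3(BJ)/def2-SVP, gas phase, for energies, geometries and harmonic frequencies alike; in this class one molecule passes through the saddle point, and both barriers count from the reactant at its lowest located minimum. The energy that vibrations keep at absolute zero, the zero-point energy, differs between starting point and saddle point: that difference is added. This reaction's barrier: 28.9 kcal/mol in electronic energy, 26.1 kcal/mol with zero-point energy; the correction is -2.8 kcal/mol. Over 313 counted reactions of the class: a median of -2.8 kcal/mol, -3.0 kcal/mol to -2.5 kcal/mol for four in five. Among these reactions a correction of -2.8 kcal/mol brought the electronic barrier to the one with zero-point energy, within a margin of 0.3 kcal/mol, in at least four cases in five. For this reaction the median correction gives 26.1 kcal/mol, the computed barrier 26.1 kcal/mol: a gap of 0.0 kcal/mol, inside the margin.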